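`C/[N+:9]([CH2-:3])=[CH:4]/[C:6](C)=O.C1CC1[CH:7]=[CH2:8]`

Two bonds have to be made, C4-C8 and C3-C7, and the drawing shows nothing that has to break outright. C8-C7 drops to a single bond, and so does C4-N9.

The reaction as drawn: `C/[N+:9]([CH2-:3])=[CH:4]/[C:6](C)=O.C1CC1[CH:7]=[CH2:8]>>C[N:9]1[CH2:3][C@@H:7](C2CC2)[CH2:8][C@@H:4]1[C:6](C)=O`.

As drawn, from left to right, this step is a 1,3-dipolar cycloaddition of an azomethine ylide to an alkene.

Now the atoms one at a time. One partner is `C/[N+:9]([CH2-:3])=[CH:4]/[C:6](C)=O`. Its nitrogen N9 carries a formal plus charge and a methyl group. C3 is a methylene end with a formal minus charge, bonded to N9. C4 is the other carbon on N9, drawn with a double bond to it, and it bears one hydrogen and the acetyl group through C6. The other partner is `C1CC1[CH:7]=[CH2:8]`: C7 carries the cyclopropyl group and one hydrogen, and C8 is the terminal methylene carbon.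

Pairing the atoms by the bonds to be made, C4 goes with C8 and C3 with C7, so the new ring has the acetyl-bearing C4 and the cyclopropyl-bearing C7 with C8 between them. The product is `C[C:6](=O)[C@H:4]1[CH2:8][C@H:7](C2CC2)[CH2:3][N:9]1C`. That molecule holds a five-membered ring with one nitrogen in it. In it, C4 and C7 are drawn as stereocentres. The calculation has the transition state endo, with cyclopropyl as the reference group, and s-cis at the carbonyl group on C4.

Now the path itself. What follows is electronic energy at B3LYP-D3(BJ)/def2-SVP in the gas phase, with each barrier counted from the complex of the two partners, wherever nothing else is named. Bond orders are Wiberg bond orders in the IAO basis. The path runs in one stage.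

To follow it, watch C4 against C8 and C3 against C7. The point at 1% of the stretch of the path in which the bonds change has an electronic energy at B3LYP-D3(BJ)/def2-SVP in the gas phase of 3.6 kcal/mol above the complex of the two partners, with 2.82 Å for C4-C8 (bond order 0.06), 2.74 Å for C3-C7 (0.07).

Where does the transition state lie along this stretch? The transition state comes at 39% of the stretch of the path in which the bonds change.

How high is that saddle point? The calculation finds a barrier that comes to 9.9 kcal/mol in electronic energy above the complex of the two partners at B3LYP-D3(BJ)/def2-SVP in the gas phase. Right beside it stands a barrier that comes to 12.1 kcal/mol in electronic energy above the complex of the two partners at ωB97M-V/def2-TZVP//B3LYP-D3(BJ)/def2-SVP in the gas phase.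

Going by the bond orders of C4-C8 and C3-C7, is this transition state early or late? At the transition state the two forming bonds stand, on average, at 31% of their change in bond order; under 40% counts as early and over 60% as late, so it is early; the per cent of the stretch measures something else, the place on the way.

Back to C4 with C8 and C3 with C7, on the product side of the saddle point. The point at 52% of the stretch of the path in which the bonds change has an electronic energy at B3LYP-D3(BJ)/def2-SVP in the gas phase of 7.5 kcal/mol above the complex of the two partners, with 2.34 Å for C4-C8 (bond order 0.42), 2.02 Å for C3-C7 (0.59).

At 52% of that stretch the path is not yet at its end: the energy there lies 49.0 kcal/mol above the minimum at the product end of the path. The step has a -41.5 kcal/mol reaction energy in electronic energy between the minima at the two ends of the path at B3LYP-D3(BJ)/def2-SVP in the gas phase. On the same geometries the more reliable ωB97M-V/def2-TZVP gives this step a reaction energy of -49.6 kcal/mol.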